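Which bonds change in this step, `[BH3-:3][NH3+:8].c1ccc(/[CH:2]=[N:6]/c2ccoc2)cc1>>[BH2:3][NH2:8].c1ccc([CH2:2][NH:6]c2ccoc2)cc1`, and what do I allow for in its barrier?

Two bonds have to be made, H8-N6 and H3-C2, and two have to be broken, H8-N8 and B3-H3. The step drawn here, read from left to right, is a transfer of two hydrogens from an amine borane to an imine.

Take the amine borane `[BH3-:3][NH3+:8]` to begin with. It has one boron, B3, and one nitrogen, N8, joined to each other by B3-N8. B3 bears three hydrogens and a formal negative charge, and N8 bears three hydrogens and a formal positive charge. Of these hydrogens, H3 is the one on B3 that takes part, and H8 is the one on N8 that takes part, so the two reacting hydrogens start on neighbouring atoms.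

Now the imine `[CH:2](=[N:6]\c1ccoc1)/c1ccccc1`. Its reacting atoms, C2 and N6, are neighbours as well, joined by a double bond. C2 bears one hydrogen and a phenyl ring of six carbons. N6 bears no hydrogen. Its other substituent is a furan ring, five-membered with one oxygen, attached through a ring carbon that has no bond to that oxygen.

H3 passes from B3 to C2, H8 passes from N8 to N6, and C2-N6 drops to a single bond. The phenyl and furan rings are drawn alike on both sides.

In the amine `c1ccc([CH2:2][NH:6]c2ccoc2)cc1`, C2 now bears two hydrogens and N6 bears one. In `[BH2:3][NH2:8]`, B3 and N8 keep two hydrogens each and carry no formal charges. B3-N8 is drawn as a single bond on both sides.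

Counted from the separated molecules: electronic energies, gas phase, geometries from B3LYP-D3(BJ)/def2-SVP throughout. Between B3LYP-D3(BJ)/def2-SVP and B3LYP-D3(BJ)/def2-TZVP this step's barrier moves by +4.4 kcal/mol: from 5.5 kcal/mol to 9.9 kcal/mol. Eight of ten of the 44 steps of its class computed alike show a move between +4.1 kcal/mol and +5.1 kcal/mol, with a median of +4.4 kcal/mol: this step lies inside that span. In eight of ten or more of these steps the class's median, added to the barrier at B3LYP-D3(BJ)/def2-SVP, gave the barrier at B3LYP-D3(BJ)/def2-TZVP to within 0.7 kcal/mol: on a next step of the class computed alike allow for that much. For this step the sum is 9.9 kcal/mol and the barrier at B3LYP-D3(BJ)/def2-TZVP 9.9 kcal/mol: 0.0 kcal/mol apart, within the allowance.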